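`C[C:1]([O:8][C@H:7](c1ccco1)[CH:4]=[CH2:3])=[CH2:2]>>C[C:1](=[O:8])[CH2:2][CH2:3]/[CH:4]=[CH:7]/c1ccco1`

`C[C:1]([O:8][C@H:7](C1CCC1)[CH:4]=[CH2:3])=[CH2:2]>>C[C:1](=[O:8])[CH2:2][CH2:3]/[CH:4]=[CH:7]/C1CCC1`

Taken from left to right as drawn, the one reaction is a Claisen-type [3,3]-sigmatropic rearrangement of an allyl vinyl or allyl aryl ether, sulfide or amine and so is the other.

Single change between the two: the group on C7, which is a 2-furyl group in the 2-furyl member and a cyclobutyl group in the cyclobutyl member. The 2-furyl group is a furan ring of five atoms, joined through the ring carbon next to its oxygen; the cyclobutyl group is a saturated ring of four carbons. Left-hand side, in both members: an ether, with O8 joining C1 to C7. C1 also carries a methyl group and the methylene end C2; C7 also carries the varied group and the vinyl unit made of C4 and the methylene end C3. Right-hand side, in both members: an open-chain ketone that also holds a carbon-carbon double bond. New on the right-hand side: the C2-C3 bond, which forms between the two methylene ends. Gone from it: O8-C7, which breaks. C1-O8 rises to a double bond, and so does C7-C4. C2-C1 drops to a single bond, and so does C4-C3. The varied group sits directly on C7 on each side, on an atom whose bonds change.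

Reaction energies are ranked with their signs, the more negative being the lower, and not ranked at 1.0 kcal/mol or less apart; one definition serves both members: right-hand side less left-hand side, taken between the reactant and the product, each at its lowest located minimum; neither the kind of energy nor the level changes: each number is an electronic reaction energy at B3LYP-D3(BJ)/def2-SVP; the same structures, those optimised in the gas phase, are used in both media.

The 2-furyl member's reaction energy in the gas phase amounts to -27.4 kcal/mol, the cyclobutyl member's to -19.0 kcal/mol, so that the 2-furyl member lies 8.4 kcal/mol lower.

In a conductor-like polarizable continuum model of acetonitrile the 2-furyl member shows a reaction energy of -29.5 kcal/mol, the cyclobutyl member one of -21.1 kcal/mol; the two differ by 8.4 kcal/mol, with the 2-furyl member the lower.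

Run the cyclobutyl member's reaction forwards and the 2-furyl member's backwards, on paper: the energy of that exchange is the cyclobutyl member's reaction energy less the 2-furyl member's.

From the gas phase to the conductor-like model of acetonitrile, -2.1 kcal/mol is the shift of the 2-furyl member's reaction energy and -2.1 kcal/mol that of the cyclobutyl member's: the difference stays at +8.4 kcal/mol, the same to the tenth.

Within the class (1,477 counted pairs from 1,515 reactions), by size, reaction energies shift by 1.1 kcal/mol in the median and differences change by 0.5 kcal/mol; eight in ten differences change by no more than 1.1 kcal/mol; a lower member is named in the gas phase in 1,083 pairs; in the conductor-like model of acetonitrile that member stays lower in 952, gives way in none, and the call is too close in 131; that count includes this pair.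

For one more pair from the class, take the difference in the conductor-like model of acetonitrile to be its value in the gas phase: within 1.1 kcal/mol of that value eight times out of ten; in 952 of the 1,083 ranked pairs the lower member stays the same; the 0.5 kcal/mol of a difference compares with 1.1 kcal/mol for a reaction energy on its own: at least double; whether the continuum model is right in itself, these counts do not say.

In this pair the difference is the same to the tenth at both settings, within the rule's 1.1 kcal/mol; and the 2-furyl member keeps the lower reaction energy from the gas phase to the conductor-like model of acetonitrile.

How often such an estimate holds was counted on some computed cases of the class; for further cases it may hold less often.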